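Which bonds have to be made and broken in `C=[C:8]=[C:3]([OH:4])[CH2:6]O>>[H]/[O+:4]=[C-:3]\[C:8](=C)[CH2:6]O`?

This step is classed by the bonds that change in it: a carbon-carbon bond forms, a carbon-carbon bond breaks, a carbon-oxygen single bond becomes a double bond and a carbon-carbon double bond becomes a single bond; the other members are steps that start from one molecule, taken from a public data set and computed anew, that share this pattern. The class takes in which changing bonds share an atom and leaves out all else in a structure; in size the members go up to 10 non-hydrogen atoms.

What is the reactant? It is an allene: a terminal methylene carbon is double-bonded to C8, and C8 is double-bonded to C3. C3 carries the hydroxyl oxygen O4 and also C6, the carbon of a hydroxymethyl group, which has two hydrogens and a second hydroxyl group of its own. C8 carries no further substituent.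

Which atom changes its partner? C6 is bonded to C3 in the reactant and to C8 in the product: C6-C3 breaks and C6-C8 forms. The hydroxymethyl group shifts across the C3-C8 bond, from one of its ends to the other.

What becomes of the bonds at C3? C3-O4 rises to a double bond, and C3-C8 drops to a single bond.

What is new in the product? C8 now bears C6 beside C3 and its methylene carbon. O4, with its hydrogen, bears a formal positive charge, and C3, now bonded to O4 and C8 alone, bears a formal negative charge.

Counted from the minimum at the reactant end of the path: electronic energies, gas phase, geometries from B3LYP-D3(BJ)/def2-SVP throughout. This step's barrier reads 65.3 kcal/mol at B3LYP-D3(BJ)/def2-SVP and 64.2 kcal/mol at ωB97M-V/def2-TZVP, a move by -1.1 kcal/mol. Of its class 73 steps are computed alike: for them that move has a median of -2.7 kcal/mol, and eight of ten lie between -4.4 kcal/mol and -0.3 kcal/mol: this step lies inside that span. In eight of ten or more of these steps the class's median, added to the barrier at B3LYP-D3(BJ)/def2-SVP, gave the barrier at ωB97M-V/def2-TZVP to within 2.4 kcal/mol: on a next step of the class computed alike allow for that much. On this step itself the barrier at B3LYP-D3(BJ)/def2-SVP lies 1.1 kcal/mol from the one at ωB97M-V/def2-TZVP; the median added brings it to 62.6 kcal/mol, 1.6 kcal/mol away: within the allowance; on this step the median added makes the miss larger, not smaller. The 73 steps counted include this step.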